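`CC(=O)[CH:7]=[N+:5]=[N-:9].C/[CH:2]=[CH:3]/C=O`

Notes to self on what "the barrier" means for this cycloaddition. Start with the bonds: C7-C2 forms and N9-C3 forms. The reaction as drawn is `CC(=O)[CH:7]=[N+:5]=[N-:9].C/[CH:2]=[CH:3]/C=O>>CC(=O)[C@@H:7]1[N:5]=[N:9][C@H:3](C=O)[C@H:2]1C`. The diazo compound `CC(=O)[CH:7]=[N+:5]=[N-:9]` brings C7, N5 and N9, with an acetyl group on C7. The enal `C/[CH:2]=[CH:3]/C=O` brings C2, which carries the methyl group, and C3, which carries the aldehyde group. C2-C3 drops to a single bond, and so does C7-N5. In the drawn product the formal charges on the two nitrogens are gone. At the transition state the reacting atoms form a ring of five atoms.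

That is one saddle point. How high is it, and from where is the height counted? What do other levels give on the same geometries? What does a continuum solvent do to it?

Convention for these notes: the level is ωB97M-V/def2-TZVP//B3LYP-D3(BJ)/def2-SVP in the gas phase and the energies are given in electronic energy, unless something else is named; a barrier is counted from the separated molecules. With that zero, the calculation gives a barrier of 14.0 kcal/mol in electronic energy above the separated molecules at ωB97M-V/def2-TZVP//B3LYP-D3(BJ)/def2-SVP in the gas phase.

Now the starting point of the count. From which other point can the same height be taken? The same saddle point also has a barrier of 18.7 kcal/mol in electronic energy above the complex of the two partners at ωB97M-V/def2-TZVP//B3LYP-D3(BJ)/def2-SVP in the gas phase. How far apart do the two zeros lie at the level of the geometry? There, counted from the complex of the two partners the barrier in electronic energy at B3LYP-D3(BJ)/def2-SVP in the gas phase is 7.9 kcal/mol higher than counted from the separated molecules. One caution: in a basis of this size each partner borrows the other's basis functions once the two are close, which lowers the complex and the transition state by a few kcal/mol against the separated molecules (basis-set superposition).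

Next the level of theory, with the structures kept fixed. Side by side: on the geometries optimised at B3LYP-D3(BJ)/def2-SVP, the saddle point's and those of the minima on both sides, the barrier in electronic energy above the separated molecules in the gas phase comes to 9.3 kcal/mol at B3LYP-D3(BJ)/def2-SVP, 12.1 kcal/mol at PBE0-D3(BJ)/def2-TZVP, 16.2 kcal/mol at ωB97X-D/def2-TZVP and 14.0 kcal/mol at ωB97M-V/def2-TZVP. As shifts against the geometry's own level: set against B3LYP-D3(BJ)/def2-SVP, PBE0-D3(BJ)/def2-TZVP//B3LYP-D3(BJ)/def2-SVP raises the barrier, counted from the separated molecules, by 2.8 kcal/mol, both in electronic energy in the gas phase. For the other functional that has a shift of its own, set against B3LYP-D3(BJ)/def2-SVP, ωB97X-D/def2-TZVP//B3LYP-D3(BJ)/def2-SVP raises the barrier, counted from the separated molecules, by 6.9 kcal/mol, both in electronic energy in the gas phase.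

Finally the medium, with two continuum models to check. For the first, going from the gas phase to a conductor-like polarizable continuum model of toluene at B3LYP-D3(BJ)/def2-SVP, in electronic energy, raises the barrier, counted from the separated molecules, by 1.6 kcal/mol. For the second, going from the gas phase to a conductor-like polarizable continuum model of acetonitrile at B3LYP-D3(BJ)/def2-SVP, in electronic energy, raises the barrier, counted from the separated molecules, by 2.9 kcal/mol.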